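On seeing the structures, the forecaster thought of a cycloaddition in which a three-atom unit would add across a carbon-carbon double bond in one kinetic event. The drawn structures say this much: partner A is `[CH2-:5]/[N+:6](C)=[CH:7]/C#N`, which bears C5, N6 and C7, and partner B is `[CH2:2]=[CH:4]C(N)=O`, which bears C2 and C4. In partner A, C5 is a bare methylene end with a formal negative charge, N6 carries a methyl group and a formal positive charge, and C7 bears a cyano group. In partner B, C2 is the unsubstituted end of the double bond and C4 bears the amide group. The bonds C7-C2 and C5-C4 form, and the product `CN1C[C@@H](C(N)=O)C[C@@H]1C#N` holds a five-membered ring.

How would the two ends of each partner differ? The forecaster reasoned that the cyano group would take up negative charge at C7 and that C5 would be left as the stronger nucleophilic end. It reasoned that the amide group would make C2 the stronger electrophilic carbon and that C4 would be the weaker one. The given pairing would then join a strong end to a weak end in each contact, so the forecaster expected the two polarizations to compensate in part.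

What would that mean for the distances? The forecaster expected the two contacts to be close in length at the saddle point. It expected C5-C4 to be the slightly shorter one, since C5 was thought to be the more reactive carbon, and it expected C7-C2 to be a little longer.

Where on the path would the saddle point lie, and how high? The forecaster inferred from its own distances that the transition state should be central. The forecaster judged the barrier from the complex from three things: small partners, a reactive three-atom unit, and a double bond that it thought to be activated by the amide group. It assumed that the cost of bringing two molecules together would already be paid in the complex.

Now the optimised saddle point, which has the exo shape, with the amide carbonyl group s-cis to the reacting C2-C4 double bond. Its geometry has C7-C2 measuring 2.33 Å at the transition state. On this contact, the forecast of 2.34 Å for C7-C2 was 0.01 Å too long, which counts as a hit.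

The contact at the methylene end comes next, with C5-C4 measuring 2.54 Å. The forecast of 2.24 Å for C5-C4 was 0.30 Å too short. Set side by side, C7-C2 at the transition state, 2.33 Å, is shorter than C5-C4, 2.54 Å. The forecast that C5-C4 would be the shorter contact does not hold. The saddle point carries a single imaginary frequency of 251i cm-1, and within that motion C7-C2 makes up 59% of the stretching of the two forming bonds in the imaginary mode.

How far have the bonds come? A word on the measures is needed here: the bond orders are of Wiberg's kind, in the IAO basis and the charges are IAO charges, at B3LYP-D3(BJ)/def2-SVP. By these measures C7-C2 has made 25% of its change in bond order at the transition state, and C5-C4 has made 18% of its change in bond order. For the pair, the two forming bonds have made 22% of their change in bond order on average. As to the place of the saddle point on the path, the blind forecast that the transition state would be central does not hold: the saddle point is early. The calculation also shows that the path runs in one stage.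

How much charge passes between the partners? At the saddle point partner A has given up 0.15 e of charge at the transition state, and partner B has taken up 0.15 e of charge at the transition state.

What remains is the height of the climb. The convention for the energies is this: what follows is free energy (low modes after Grimme, 1 atm) at ωB97M-V/def2-TZVP on geometries from B3LYP-D3(BJ)/def2-SVP in the gas phase wherever nothing else is named, with each barrier counted from the complex of the two partners. The ring closure comes with a reaction energy of -49.1 kcal/mol in free energy (low modes after Grimme, 1 atm) between the minima at the two ends of the path at ωB97M-V/def2-TZVP//B3LYP-D3(BJ)/def2-SVP in the gas phase. Other functionals on the same geometries were tried as well, among them a 4.1 kcal/mol barrier in free energy (low modes after Grimme, 1 atm) above the complex of the two partners at M06-2X/def2-TZVP//B3LYP-D3(BJ)/def2-SVP in the gas phase. The climb itself comes out as a 3.7 kcal/mol barrier in free energy (low modes after Grimme, 1 atm) above the complex of the two partners at ωB97M-V/def2-TZVP//B3LYP-D3(BJ)/def2-SVP in the gas phase. Against this value, the blind forecast of 16.0 kcal/mol for the barrier in free energy (low modes after Grimme, 1 atm) above the complex of the two partners at ωB97M-V/def2-TZVP//B3LYP-D3(BJ)/def2-SVP in the gas phase was 12.3 kcal/mol too high.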